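`CC(=O)c1ccc(-c2ccc(-[c:4]3[n:8][s:2][c:9](=O)[o:5]3)o2)cc1`

As a synthetic chemist, I start with the five-membered ring at one end of this molecule. C4 carries a furan, and the furan carries a benzene ring with an acetyl group on it. In the ring, C4 is bonded to both N8 and O5. N8 is bonded to S2, and S2 to C9. C9 is the carbonyl carbon, and it closes the ring through O5. The reaction as drawn is `CC(=O)c1ccc(-c2ccc(-[c:4]3[n:8][s:2][c:9](=O)[o:5]3)o2)cc1>>CC(=O)c1ccc(-c2ccc([C:4]#[N+:8][S-:2])o2)cc1.O=[C:9]=[O:5]`. The step drawn here, read from left to right, is a loss of carbon dioxide from a 1,3,4-oxathiazol-2-one to a nitrile sulfide.

Comparing the two sides, two bonds break: C4-O5 and S2-C9. The ring therefore opens in two places. C9 leaves with O5 and its carbonyl oxygen as carbon dioxide, while C4, N8 and S2 stay on the furan as a three-atom chain. That chain is drawn with a triple bond at C4-N8, a positive charge on N8 and a negative charge on S2. The furan, the benzene ring and the acetyl group are drawn the same on both sides.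

For anyone planning around this step, the questions are plain. How high is the barrier? Where does the product side lie relative to the reactant? How far do those numbers differ from one level to another at this one saddle point?

The saddle point and the minima on both sides of it were optimised at B3LYP-D3(BJ)/def2-SVP, and each other level is a single point on those structures. What follows is electronic energy at B3LYP-D3(BJ)/def2-SVP in the gas phase wherever nothing else is named, with each barrier counted from the reactant at its lowest located minimum. On that basis, the step has a barrier in electronic energy above the reactant at its lowest located minimum at B3LYP-D3(BJ)/def2-SVP in the gas phase that comes to 35.3 kcal/mol. Alongside it stands a reaction energy of 13.2 kcal/mol in electronic energy between the separate, relaxed molecules of the two sides at B3LYP-D3(BJ)/def2-SVP in the gas phase.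

Taking the other levels one functional after another, the list opens with a barrier in electronic energy above the reactant at its lowest located minimum at B3LYP/6-31G(d)//B3LYP-D3(BJ)/def2-SVP in the gas phase that comes to 36.1 kcal/mol. Its companion figure is a reaction energy of 9.8 kcal/mol in electronic energy between the separate, relaxed molecules of the two sides at B3LYP/6-31G(d)//B3LYP-D3(BJ)/def2-SVP in the gas phase. Set against the geometry's own level, in electronic energy in the gas phase, the change from B3LYP-D3(BJ)/def2-SVP to B3LYP/6-31G(d)//B3LYP-D3(BJ)/def2-SVP moves the barrier, counted from the reactant at its lowest located minimum, by 0.8 kcal/mol, which counts as about the same.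

The next level changes both functional and basis set. The saddle point now shows a barrier in electronic energy above the reactant at its lowest located minimum at M06-2X/6-311+G(d,p)//B3LYP-D3(BJ)/def2-SVP in the gas phase that comes to 40.1 kcal/mol. For the two sides, the calculation has a reaction energy of 15.4 kcal/mol in electronic energy between the separate, relaxed molecules of the two sides at M06-2X/6-311+G(d,p)//B3LYP-D3(BJ)/def2-SVP in the gas phase. Here, in electronic energy in the gas phase, the change from B3LYP-D3(BJ)/def2-SVP to M06-2X/6-311+G(d,p)//B3LYP-D3(BJ)/def2-SVP raises the barrier, counted from the reactant at its lowest located minimum, by 4.8 kcal/mol.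

The remaining level keeps the basis set of the geometry's own level and changes the functional. It gives a barrier in electronic energy above the reactant at its lowest located minimum at ωB97X-D/def2-SVP//B3LYP-D3(BJ)/def2-SVP in the gas phase that comes to 42.4 kcal/mol. The two sides then stand at a reaction energy of 18.1 kcal/mol in electronic energy between the separate, relaxed molecules of the two sides at ωB97X-D/def2-SVP//B3LYP-D3(BJ)/def2-SVP in the gas phase. For this last case, in electronic energy in the gas phase, the change from B3LYP-D3(BJ)/def2-SVP to ωB97X-D/def2-SVP//B3LYP-D3(BJ)/def2-SVP raises the barrier, counted from the reactant at its lowest located minimum, by 7.1 kcal/mol.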